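In `O=[N+]([O-])c1ccc([C:2]2=[CH:3][CH2:4][CH:1]=[CH:9][CH2:8]2)cc1>>O=[N+]([O-])c1ccc(-[c:2]2[cH:3][cH:4][cH:1][cH:9][cH:8]2)cc1.[H][H]`, H4-H8 forms. H4-C4 breaks. C8-H8 breaks as well. As drawn, from left to right, this step is a loss of dihydrogen from a cyclohexa-1,4-diene to an arene. The reactant is built on a six-membered carbon ring with two drawn double bonds, C3-C2 and C9-C1, kept apart by two ring methylene carbons, C4 and C8. C4 is bonded to C3 and C1, and C8 is bonded to C9 and C2. These two methylene carbons stand opposite each other across the ring, with two ring atoms between them on either side. Each carries two hydrogens, and one of each pair is named here after its carbon: H4 on C4 and H8 on C8. C3, C1 and C9 bear one hydrogen each. C2 bears a substituent in place of a hydrogen: a phenyl ring with a nitro group para to the bond that links it to C2. The nitrogen of that group is drawn with a positive charge and one of its oxygens with a negative charge, and the molecule as a whole is neutral. H4 and H8 come from two different carbons and leave as one molecule, the second product. New in the other product is a benzene ring made up of C2, C3, C4, C1, C9 and C8, in which C4 and C8 bear one hydrogen each, giving two benzene rings joined by a single bond at C2. Both barriers are electronic energies in the gas phase, counted from the reactant at its lowest located minimum, on geometries from B3LYP-D3(BJ)/def2-SVP. Between B3LYP-D3(BJ)/def2-SVP and B3LYP-D3(BJ)/def2-TZVP this step's barrier moves by +0.2 kcal/mol: from 46.2 kcal/mol to 46.4 kcal/mol. Among the 100 steps of its class computed alike the median move is +0.4 kcal/mol; between +0.2 kcal/mol and +0.6 kcal/mol lie eight of ten: this step lies at the lower edge of that span. A next step of this class computed alike: its barrier at B3LYP-D3(BJ)/def2-SVP plus the class's median, give or take 0.2 kcal/mol, is what to expect at B3LYP-D3(BJ)/def2-TZVP: it held in eight of ten or more of these steps. Left as it stands, this step's 46.2 kcal/mol at B3LYP-D3(BJ)/def2-SVP lies 0.2 kcal/mol from its barrier at B3LYP-D3(BJ)/def2-TZVP; adding the median gives 46.6 kcal/mol and leaves 0.2 kcal/mol: within the allowance. This step is itself among the 100 steps counted.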